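`COC(=O)C[C:9]#[N+:4][S-:5].C1CC1[CH:7]=[CH2:3]`

Which bonds have to be made here, and which have to give up part of their order? You read C9-C3, S5-C7, C9-N4 and C3-C7 off the reaction as drawn, `COC(=O)C[C:9]#[N+:4][S-:5].C1CC1[CH:7]=[CH2:3]>>COC(=O)C[C:9]1=[N:4][S:5][C@H:7](C2CC2)[CH2:3]1`. The step drawn here, read from left to right, is a 1,3-dipolar cycloaddition of a nitrile sulfide to an alkene.

What do you have on the left? One molecule is a methyl ester with a methylene group between its carbonyl carbon and C9. From there runs a chain of three atoms: C9, N4 and S5, with a triple bond from C9 to N4 and a single bond from N4 to S5. As drawn, N4 carries the positive formal charge and S5 the negative one. The other molecule is an alkene. Its double bond joins C3, a methylene end with two hydrogens, to C7, which bears one hydrogen and a cyclopropyl group.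

Which end goes where? C9 takes C3, so C9-C3 forms. S5 takes C7, so S5-C7 forms. C9-N4 drops to a double bond, and C3-C7 drops to a single bond. No bond breaks outright, and the ester group and the three-membered ring of the cyclopropyl group stay as drawn.

What do you get? A new five-membered ring of C9, N4, S5, C7 and C3, with both formal charges gone. C9 now bears the side chain with the ester, C3 is a ring methylene, and C7, with its cyclopropyl group and one hydrogen, is a stereocentre.

Both barriers are electronic energies in the gas phase, counted from the complex of the two partners, on geometries from B3LYP-D3(BJ)/def2-SVP. The two molecules first bind to a complex that lies 9.1 kcal/mol below them at B3LYP-D3(BJ)/def2-SVP; from the separated molecules the saddle point stands at 0.7 kcal/mol: the barriers here count from the complex, where the climb starts. The depth of the complex is no sharp number here: in a double-zeta basis close partners borrow each other's basis functions, and that lowers both the complex and the transition state by a few kcal/mol against the separated molecules. 9.8 kcal/mol at B3LYP-D3(BJ)/def2-SVP, 10.8 kcal/mol at B3LYP-D3(BJ)/def2-TZVP: this step's barrier moves by +1.0 kcal/mol between the two. Its class, 667 steps computed alike, has a median of +0.7 kcal/mol for that change, with eight of ten from +0.1 kcal/mol to +1.1 kcal/mol: this step lies inside that span. Add the class's median to a barrier at B3LYP-D3(BJ)/def2-SVP: in eight of ten or more of these steps the sum lay within 0.6 kcal/mol of the barrier at B3LYP-D3(BJ)/def2-TZVP; on a next step of the class allow for as much. For this step too the sum came within the allowance: 10.5 kcal/mol, 0.3 kcal/mol from its barrier at B3LYP-D3(BJ)/def2-TZVP; with nothing added the two barriers lie 1.0 kcal/mol apart; this step is itself among the 667 steps counted.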